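`Brc1ccc(-c2cc[c:1]([N:5]=[N+:9]=[N-:8])[n:4]c2)cc1`

One bond has to be made, N4-N8, and as drawn no bond has to be broken. N4 is the ring nitrogen of a pyridine, and N8 is the terminal nitrogen of an azide group attached to that same ring, so the new bond closes a ring within a single molecule. In the same step C1-N5, drawn as a single bond in the reactant, gains double-bond character.

The reactant is `Brc1ccc(-c2cc[c:1]([N:5]=[N+:9]=[N-:8])[n:4]c2)cc1`. It contains two six-membered rings joined by one single bond: a pyridine ring and a benzene ring that carries a bromine atom. C1 is the ring carbon directly bonded to N4, and it bears the azide group through N5. Along that chain, N5 is bonded to N9 and N9 to N8. The drawn formal charges are plus on N9 and minus on N8. The other ring neighbour of C1 is an unsubstituted ring carbon with its hydrogen. The other ring neighbour of N4 is also a carbon with a hydrogen, and the next carbon along bears the bromophenyl group. This substituted carbon stands across the pyridine ring from C1, and the bromine stands across the benzene ring from the link between the two rings.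

The product is `Brc1ccc(-c2cc[c:1]3[n:5][n:9][n:8][n:4]3c2)cc1`. It is a neutral fused system in which a six-membered ring of five carbons and one nitrogen shares an edge with a five-membered ring of one carbon and four nitrogens. C1 and N4 belong to both rings, while N5, N9 and N8 now lie in the new ring alone. The azide group is gone as a substituent, and its three nitrogens are ring atoms. The bromophenyl group stays on the same carbon of the six-membered ring, and its bromine stays in place.

As drawn, this reaction is an azide-tetrazole ring closure; a card of that class is counted over 53 such reactions that we have computed ourselves, each with a path that joins its two ends; all of them start from a 2-azidopyridine with a group at position 5. At ωB97M-V/def2-TZVP//B3LYP-D3(BJ)/def2-SVP in the gas phase, all energies are electronic; a barrier counts from the minimum at the reactant end of the path. The card's barriers have a median of 20.2 kcal/mol; eight of ten lie between 19.9 kcal/mol and 20.5 kcal/mol. The card's test on itself: each member is left out in turn and given the median of the others; the mean absolute error is 0.2 kcal/mol, and 100% of the estimates lie within two kcal/mol. Made without this reaction, the estimate is 20.2 kcal/mol. Computed for this reaction itself, the barrier is 20.3 kcal/mol. This barrier lies inside the span in which eight of ten of the card's barriers lie. The estimate is 0.1 kcal/mol too low; this miss is about as large as the card's mean error, 0.2 kcal/mol. At the saddle point, N4-N8: between 1.97 Å and 1.98 Å in eight of ten of the card's reactions, 1.98 Å by the card's estimate, 1.97 Å in the calculation. Judged by how far the bond changes have come, the transition state is early.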